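`CC[C:4]#[N+:2][N-:9]C.C[C:3](c1ncco1)=[O:1]`

The ring in which the bonds change has five atoms, C4, N2, N9, C3 and O1, and the step drawn is `CC[C:4]#[N+:2][N-:9]C.C[C:3](c1ncco1)=[O:1]>>CC[C:4]1=[N:2][N:9](C)[C@@:3](C)(c2ncco2)[O:1]1`. The step drawn here, read from left to right, is a 1,3-dipolar cycloaddition of a nitrile imine to a carbonyl group. Partner A is `CC[C:4]#[N+:2][N-:9]C`, which bears N2, C4 and N9, and partner B is `C[C:3](=[O:1])c1ncco1`, which bears O1 and C3. In partner A, an ethyl group sits on C4 and a methyl group on N9, with the formal positive charge on N2 and the formal negative charge on N9. In partner B, C3 carries a methyl group and a five-membered ring holding one nitrogen and one oxygen, and it is doubly bonded to O1. Two bonds form, C4-O1 and N9-C3, and these close the new five-membered ring. O1-C3 drops to a single bond, and C4-N2, drawn triple in partner A, is drawn double in the product. Which partner gives electrons to the other, how far have the new bonds come at the saddle point, and how high does it lie?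

The optimised saddle point has 2.09 Å for C4-O1 and 2.20 Å for N9-C3 at the transition state. The product has C4-O1 measuring 1.37 Å at the product end of the path and N9-C3 measuring 1.48 Å. As for the bonding, the charges are IAO charges and the bond orders are of Wiberg's kind, in the IAO basis, at B3LYP-D3(BJ)/def2-SVP. C4-O1 stands at 23% of its change in bond order at the transition state, and N9-C3 stands at 29% of its change in bond order. The calculation finds a synchronicity of 0.87 at the transition state. In the same structure the ring also holds C4-N2 with a bond order of 2.15 at the transition state, O1-C3 with a bond order of 1.54 and N2-N9 with a bond order of 1.34. Where does this structure lie between reactant and product? The transition state is early, and the path has a single stage.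

For the flow of electrons, the frontier orbitals come next: the gap from the HOMO of partner A to the LUMO of partner B at B3LYP-D3(BJ)/def2-SVP, 3.7 eV, is smaller than the gap from the HOMO of partner B to the LUMO of partner A at B3LYP-D3(BJ)/def2-SVP, 7.0 eV. Partner A carries -0.02 e on C4 at the reactant end of the path and 0.17 e on C4 at the transition state. Partner B carries -0.42 e on O1 at the reactant end of the path and -0.46 e on O1 at the transition state.

Now the energies: unless something else is named, barriers are counted from the separated molecules and given in electronic energy, in the gas phase, at ωB97M-V/def2-TZVP//B3LYP-D3(BJ)/def2-SVP. What does it cost to bend each partner into shape? The electronic distortion energy of partner B at B3LYP-D3(BJ)/def2-SVP in the gas phase, 5.4 kcal/mol, is smaller than that of partner A, 16.4 kcal/mol. The two distorted partners meet with an electronic interaction energy of -24.7 kcal/mol between the two distorted partners at the transition state at B3LYP-D3(BJ)/def2-SVP in the gas phase. How high is the barrier? From the complex, the calculation arrives at a barrier that comes to 7.7 kcal/mol above the complex of the two partners, in electronic energy at ωB97M-V/def2-TZVP//B3LYP-D3(BJ)/def2-SVP in the gas phase. From the separated partners, the saddle point stands at a barrier that comes to -0.1 kcal/mol above the separated molecules, in electronic energy at ωB97M-V/def2-TZVP//B3LYP-D3(BJ)/def2-SVP in the gas phase. Counted from the separated molecules this barrier is negative: the two first bind to a complex 7.8 kcal/mol below them, and the saddle point still lies below where they started. Where does the step end? The computed end point is a reaction energy that comes to -59.1 kcal/mol between the separate, relaxed molecules of the two sides, in electronic energy at ωB97M-V/def2-TZVP//B3LYP-D3(BJ)/def2-SVP in the gas phase.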